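`CCC[C:5]1=[C:8](F)[C:2](=[O:1])[C:6](=[O:9])[O:3]1>>CCC[C:5]([C:8](F)=[C:2]=[O:1])=[O:3].[C-:6]#[O+:9]`

`Fc1ccc([C:5]2=[C:8](F)[C:2](=[O:1])[C:6](=[O:9])[O:3]2)cc1>>[O+:9]#[C-:6].Fc1ccc([C:5](=[O:3])[C:8](F)=[C:2]=[O:1])cc1`

One class holds both reactions shown: taken from left to right as drawn, either one is a loss of carbon monoxide from a furan-2,3-dione to an alpha-oxoketene.

In the propyl member and the 4-fluorophenyl member alike, the left-hand side is a single molecule built on a five-membered ring of four carbon atoms and one oxygen atom. In ring order the atoms are O3, C5, C8, C2 and C6; C8 bears fluorine, and C2 and C6 bear the carbonyl oxygens O1 and O9. The right-hand side of each member is two molecules: carbon monoxide, made of C6 and O9, and an open chain in which the ketone carbon C5, bearing O3, is joined to C8, which bears fluorine and is the end carbon of the ketene unit C8, C2, O1. O3-C6 and C6-C2 break, and the ring is gone. O3-C5 rises to a double bond, C2-C8 rises to a double bond, C8-C5 drops to a single bond and C6-O9 rises to a triple bond. The one group changed is the substituent on C5: propyl in the propyl member, 4-fluorophenyl in the 4-fluorophenyl member. On the left-hand side it sits on the ring atom C5, and on the right-hand side on the ketone carbon C5. On each side it is bonded directly to an atom whose bonds change, with O3-C5 and C8-C5 both ending there. From the group, O3-C6 lies one atom further off, beyond O3, and C6-C2 further off again.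

At neither level is a structure relaxed again: reactants and products stand as optimised at B3LYP-D3(BJ)/def2-SVP; either member's reaction energy is a difference between the separate, relaxed molecules of the two sides: right-hand side less left-hand side; gas phase and electronic energy are common to the four reaction energies; lower means further towards the negative; at 1.0 kcal/mol or less apart, two reaction energies are too close to call. Taken at B3LYP-D3(BJ)/def2-SVP, the reaction energy is 28.4 kcal/mol in the propyl member's case and 31.2 kcal/mol in the 4-fluorophenyl member's; the two differ by 2.8 kcal/mol, with the propyl member the lower. The reaction energies at B3LYP-D3(BJ)/def2-TZVP are 22.5 kcal/mol (the propyl member) and 25.1 kcal/mol (the 4-fluorophenyl member), so that the propyl member lies 2.6 kcal/mol lower. On paper, the 4-fluorophenyl member's reaction forwards and the propyl member's backwards add up to an exchange, whose energy is the 4-fluorophenyl member's reaction energy less the propyl member's. From B3LYP-D3(BJ)/def2-SVP to B3LYP-D3(BJ)/def2-TZVP, -5.9 kcal/mol is the shift of the propyl member's reaction energy and -6.1 kcal/mol that of the 4-fluorophenyl member's: the difference goes from +2.8 kcal/mol to +2.6 kcal/mol, a change of 0.2 kcal/mol. The count for this class covers 391 pairs built from 284 reactions: a pair's difference changes by a median of 0.3 kcal/mol, against 6.5 kcal/mol for a reaction energy alone, both as sizes; in eight pairs out of ten the change is 0.7 kcal/mol or less; a lower member is named at B3LYP-D3(BJ)/def2-SVP in 231 pairs; at B3LYP-D3(BJ)/def2-TZVP that member stays lower in 220, gives way in none, and the call is too close in 11; this pair was itself counted for the class. On a further pair from this class, take the difference at B3LYP-D3(BJ)/def2-TZVP to be its value at B3LYP-D3(BJ)/def2-SVP: within 0.7 kcal/mol of that value eight times out of ten; of the 231 ranked pairs the ranking survives in 220; single reaction energies are shifted at least twice as much, 6.5 kcal/mol against 0.3 kcal/mol in the median; what is measured is the change of level, not the error of either level. The rule, applied to this pair, misses by 0.2 kcal/mol, within the 0.7 kcal/mol allowed; the propyl member stays the lower member, at B3LYP-D3(BJ)/def2-SVP and at B3LYP-D3(BJ)/def2-TZVP.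

How often such an estimate holds was counted on some computed cases of the class; for further cases it may hold less often.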